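Only the drawing is on the table at this stage: `CCCC[C@H:5]([CH3:3])[O:6][C:4](SC)=[S:8]>>CCCC[CH:5]=[CH2:3].CS[C:4](=[O:6])[SH:8]`. The forecaster reasoned that S8 would reach back over O6 and pluck H3 from C3 while C5-O6 let go. As drawn, from left to right, this step is a Chugaev elimination.

A synthetic chemist reads the reactant this way. C5 carries the butyl chain, the methyl carbon C3 and O6. O6 links C5 to C4, and C4 carries the double-bonded sulfur S8 and a methylthio group. Across the arrow H3-S8 forms, while H3-C3 and C5-O6 break. C3-C5 rises to a double bond, O6-C4 rises to a double bond, and C4-S8 drops to a single bond. The products are a terminal alkene and a small molecule in which the former H3 now sits on S8.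

The forecaster pictured a ring of six atoms: C3, H3, S8, C4, O6 and C5. It reasoned that the electrons would flow around this ring. The forecaster argued that the barrier would depend on how much bond breaking had to happen before the new pi bonds could compensate. It expected strong heating to be needed. For the transferring hydrogen, the forecaster expected a place roughly midway between C3 and S8. It expected H3-C3 to be clearly stretched and H3-S8 to stay somewhat longer than a finished bond. The forecaster concluded that the transition state should look central, with the C5-O6 break advanced and the new pi bonds partly formed.

Now to the energies, the first thing anyone planning a reaction asks about. The setting, unless another is named: free energy (low modes after Grimme, 1 M), ωB97M-V/def2-TZVP//B3LYP-D3(BJ)/def2-SVP, the gas phase, with a barrier measured from the reactant at its lowest located minimum. The calculation gives a barrier that comes to 34.6 kcal/mol above the reactant at its lowest located minimum, in free energy (low modes after Grimme, 1 M) at ωB97M-V/def2-TZVP//B3LYP-D3(BJ)/def2-SVP in the gas phase. The blind forecast of 38.0 kcal/mol for the barrier in free energy (low modes after Grimme, 1 M) above the reactant at its lowest located minimum at ωB97M-V/def2-TZVP//B3LYP-D3(BJ)/def2-SVP in the gas phase turned out 3.4 kcal/mol too high. The whole step has a reaction energy of -4.3 kcal/mol between the separate, relaxed molecules of the two sides, in free energy (low modes after Grimme, 1 M) at ωB97M-V/def2-TZVP//B3LYP-D3(BJ)/def2-SVP in the gas phase.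

Next comes the geometry, starting with the bond that gives up the hydrogen. Starting from an H3-C3 distance of 1.10 Å at the reactant end of the path, the optimised structure reaches an H3-C3 distance of 1.22 Å at the transition state. The forecast of 1.35 Å for H3-C3 turned out 0.13 Å too long.

The sulfur side of the transfer is the next thing to check. With an H3-S8 distance of 1.36 Å at the product end of the path as the end point, the saddle point has an H3-S8 distance of 1.85 Å at the transition state. The forecast of 1.65 Å for H3-S8 turned out 0.20 Å too short.

The carbon-oxygen bond runs from a C5-O6 distance of 1.47 Å at the reactant end of the path to a C5-O6 distance of 2.14 Å at the transition state. Across C3-C5 the saddle point has an angle H3-C3-C5-O6 of 14° at the transition state.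

How much of each bond is there at the top of the climb? By bond order is meant the Wiberg bond order in the IAO basis, by charge the IAO charge, at B3LYP-D3(BJ)/def2-SVP. The three bonds on the hydrogen and the oxygen show an H3-S8 bond order of 0.29 at the transition state, an H3-C3 bond order of 0.61 and a C5-O6 bond order of 0.26. Around the ring stand a C3-C5 bond order of 1.31, an O6-C4 bond order of 1.53 and a C4-S8 bond order of 1.29. The oxygen O6 shows -0.31 e on O6 at the reactant end of the path and -0.45 e on O6 at the transition state.

How far has each bond come along its way? C5-O6 stands at 70% of its change in bond order, and H3-C3 stands at 36% of its change in bond order. H3-S8 stands at 30% of its change in bond order, and the three forming and breaking bonds have made 45% of their change in bond order on average. The calculation also assigns a synchronicity of 0.73 at the transition state.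

Then there is the sequence of events. Along the path C5-O6 changes before H3-C3, and along the path C5-O6 changes before H3-S8. Along the path H3-C3 and H3-S8 change together. The path runs in one stage. The blind forecast that the transition state would be central holds: the saddle point is central.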